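`O=[C:4]([N:2]=[N+:1]=[N-:3])[C:6]1(c2ccc(Cl)cc2)CC1>>[N:3]#[N:1].O=[C:4]=[N:2][C:6]1(c2ccc(Cl)cc2)CC1`

`COC[C:6]1([C:4](=O)[N:2]=[N+:1]=[N-:3])CC1>>COC[C:6]1([N:2]=[C:4]=O)CC1.[N:1]#[N:3]`

The two reactions shown share their class: either one, taken from left to right as drawn, is a Curtius rearrangement.

The single change between the two sits on C6: it carries a 4-chlorophenyl group in the 4-chlorophenyl member and a methoxymethyl group in the methoxymethyl member. On the left-hand side of each reaction stands one molecule, an acyl azide. Its C6 is a corner of a three-membered carbon ring and is bonded to the carbonyl carbon C4, and C4 carries the chain of N2, N1 and N3. On the right-hand side stand two molecules: dinitrogen, made up of N1 and N3, and an isocyanate, in which N2 is bonded to the ring carbon C6 and C4 is bonded to N2 and to the oxygen. Both members have the same atom labels and the same bond changes. C6-N2 is a new bond. C6-C4 is gone, and N2-N1 is gone as well. C4-N2, single on the left, is a double bond on the right. N1-N3, double on the left, is a triple bond on the right. The changed group is bonded directly to C6, an atom whose bonds change, on both sides of both reactions. Its attached carbon lies two bonds from C4 on the left-hand side and two bonds from N2 on the right-hand side. The chlorine of the one group stands at the benzene ring position opposite the bond to C6, and the ether oxygen of the other stands two bonds from C6.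

Either member's reaction energy is a difference between the separate, relaxed molecules of the two sides: right-hand side less left-hand side; a difference of 1.0 kcal/mol or less is too close to call; above that, the lower reaction energy is the more negative or less positive one; neither the kind of energy nor the medium changes: each number is an electronic reaction energy in the gas phase; structures are not part of the comparison: reactants and products are those optimised at B3LYP-D3(BJ)/def2-SVP for both levels.

The reaction energies at B3LYP-D3(BJ)/def2-SVP are -40.8 kcal/mol (the 4-chlorophenyl member) and -41.7 kcal/mol (the methoxymethyl member); the two differ by 0.9 kcal/mol: too close to call.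

The 4-chlorophenyl member has a reaction energy of -50.0 kcal/mol at ωB97M-V/def2-TZVP, the methoxymethyl member one of -51.2 kcal/mol: a difference of 1.2 kcal/mol, and the methoxymethyl member lies lower.

The difference, the methoxymethyl member's reaction energy less the 4-chlorophenyl member's, is what a formal exchange would cost or give: the methoxymethyl member's reaction forwards together with the 4-chlorophenyl member's backwards.

From B3LYP-D3(BJ)/def2-SVP to ωB97M-V/def2-TZVP, -9.2 kcal/mol is the shift of the 4-chlorophenyl member's reaction energy and -9.5 kcal/mol that of the methoxymethyl member's; that takes the difference from -0.9 kcal/mol to -1.2 kcal/mol: a change of 0.3 kcal/mol.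

For this class the count runs over 297 pairs, which draw on 203 reactions: by size, reaction energies shift by 9.1 kcal/mol in the median and differences change by 0.2 kcal/mol; eight in ten differences change by no more than 0.5 kcal/mol; for the 148 pairs that can be ranked at B3LYP-D3(BJ)/def2-SVP, the ranking at ωB97M-V/def2-TZVP is the same in 135, reversed in none and too close to call in 13; this pair was itself counted.

If a further pair from the class is to be judged, the difference at ωB97M-V/def2-TZVP can be put equal to the one at B3LYP-D3(BJ)/def2-SVP, a rule that is off by 0.5 kcal/mol or less eight times out of ten; of the 148 ranked pairs the ranking survives in 135; the 0.2 kcal/mol of a difference compares with 9.1 kcal/mol for a reaction energy on its own: at least double; the 0.5 kcal/mol reflects how the differences scatter, not how accurate either level is.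

This pair's own difference changes by 0.3 kcal/mol between the two settings, within the rule's 0.5 kcal/mol; no ranking can be given at B3LYP-D3(BJ)/def2-SVP; at ωB97M-V/def2-TZVP the methoxymethyl member is the lower.

How often such an estimate holds was counted on some computed cases of the class; for further cases it may hold less often.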